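The forecaster judged the nitrogen-oxygen bond of the five-membered ring to be the weakest link in the structures. The structures in question are those of `CC(C)(C)Oc1ccc[c:9](-[c:7]2[n:1][o:4][c:8](=O)[o:3]2)c1>>CC(C)(C)Oc1ccc[c:9]([N:1]=[C:7]=[O:3])c1.O=[C:8]=[O:4]`. As drawn, from left to right, this step is a loss of carbon dioxide from a dioxazolone to an isocyanate (the Lossen type). Read from the drawing, the ring consists of C7, N1, O4, C8 and O3, with an exocyclic oxygen on C8 and the aryl carbon C9 on C7. A tert-butoxy group stands meta to C9 on the benzene ring. N1-O4 breaks and C8-O3 breaks, and C8 leaves with O4 as carbon dioxide. C9-C7 breaks and C9-N1 forms, and C7 ends up bonded to N1 and O3 in the isocyanate.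

The forecaster reasoned that a meta group would reach C9 only weakly through induction. It reasoned that this group would do little to the barrier. The forecaster argued that the weak ring bond would help, but that opening the ring and pushing out a stable gas molecule during the rearrangement would cost energy. The forecaster judged that these points would fix one estimate for the free-energy barrier. At the transition state, C8-O3 should be stretched but still unbroken. The forecaster pictured C9 as still largely attached to C7 and beginning to lean toward N1. The forecaster concluded that the transition state would be central because the nitrogen-oxygen cleavage would be advanced while the migration would stand only partway.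

The energies come first, and they rest on one convention: barriers are counted from the minimum at the reactant end of the path; unless something else is named they are given in free energy (harmonic, 1 atm), in the gas phase, at ωB97M-V/def2-TZVP//B3LYP-D3(BJ)/def2-SVP. For this step the calculation gives a barrier of 40.5 kcal/mol in free energy (harmonic, 1 atm) above the minimum at the reactant end of the path at ωB97M-V/def2-TZVP//B3LYP-D3(BJ)/def2-SVP in the gas phase. The blind forecast of 32.0 kcal/mol for the barrier in free energy (harmonic, 1 atm) above the minimum at the reactant end of the path at ωB97M-V/def2-TZVP//B3LYP-D3(BJ)/def2-SVP in the gas phase was 8.5 kcal/mol too low. The balance of the whole step comes out as a -46.7 kcal/mol reaction energy in free energy (harmonic, 1 atm) between the minima at the two ends of the path at ωB97M-V/def2-TZVP//B3LYP-D3(BJ)/def2-SVP in the gas phase.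

The geometry comes next, beginning with the bond that the aryl carbon must leave. The optimised structures have a C9-C7 distance of 1.46 Å at the reactant end of the path, and then a C9-C7 distance of 1.53 Å at the transition state. The forecast of 1.85 Å for C9-C7 was 0.32 Å too long. Inside the ring, the corresponding pair of structures has a C8-O3 distance of 1.38 Å at the reactant end of the path, and then a C8-O3 distance of 2.11 Å at the transition state. The forecast of 1.75 Å for C8-O3 was 0.36 Å too short. The ring's nitrogen-oxygen bond appears with an N1-O4 distance of 1.41 Å at the reactant end of the path, and then an N1-O4 distance of 1.96 Å at the transition state. The new bond to the aryl carbon enters with a C9-N1 distance of 2.15 Å, and it ends with a C9-N1 distance of 1.39 Å at the product end of the path.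

How far has each bond come on the way to products? For that question, by bond order is meant the Wiberg bond order in the IAO basis, by charge the IAO charge, at B3LYP-D3(BJ)/def2-SVP. The computed structure has a bond order of 0.33 for N1-O4 at the transition state and a bond order of 0.21 for C8-O3. Around the aryl carbon it has a bond order of 0.85 for C9-C7 and a bond order of 0.17 for C9-N1. Expressed as progress, N1-O4 stands at 67% of its change in bond order, and C8-O3 stands at 79% of its change in bond order. For the aryl carbon's two bonds, C9-C7 stands at 20% of its change in bond order, and C9-N1 stands at 15% of its change in bond order. Across all of them, the four forming and breaking bonds have made 45% of their change in bond order on average. The path has a single stage. The blind forecast that the transition state would be central holds: the saddle point is central.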